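`[N-:5]=[N+:9]=[O:8].O=C(OCc1ccccc1)[CH:4]=[CH2:6]`

The ester group of benzyl acrylate sits directly on the alkene carbon C4, and the neighbouring alkene carbon C6 is a methylene end. The reaction as drawn is `[N-:5]=[N+:9]=[O:8].O=C(OCc1ccccc1)[CH:4]=[CH2:6]>>O=C(OCc1ccccc1)[C@H:4]1[N:5]=[N:9][O:8][CH2:6]1`. The step drawn here, read from left to right, is a 1,3-dipolar cycloaddition of nitrous oxide to an alkene.

The left side holds two molecules. Beside benzyl acrylate stands nitrous oxide, a chain of three atoms, N5, N9 and O8, written with two double bonds. It carries a negative formal charge on the terminal nitrogen N5 and a positive formal charge on the central nitrogen N9, while the oxygen O8 at the other end has no formal charge. The right side holds one neutral molecule, built around a five-membered ring of two carbons, two nitrogens and one oxygen. Two bonds form. O8-C6 joins the oxygen end of the chain to the methylene end of the alkene, and N5-C4 joins the terminal nitrogen to the carbon that bears the ester group. The double bond C6-C4 drops to a single bond, and O8-N9 drops to a single bond as well. As drawn, no pair of atoms loses its bond altogether. Neither formal charge appears on the product side. The ester group ends up as the only substituent on the ring, at C4, which is a stereocentre in the product and is drawn with one defined configuration.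

The level is B3LYP-D3(BJ)/def2-SVP in the gas phase, for geometries and harmonic frequencies too; each reaction energy is the difference between the separate, relaxed molecules of the two sides: what the product side has, less what the reactant side has; the class is one in which two molecules become one. This step's reaction energy: -3.7 kcal/mol in electronic energy, -0.7 kcal/mol with zero-point energy; the correction is +3.0 kcal/mol. The correction is a change in zero-point energy, the energy that every vibration keeps even at absolute zero: where two molecules join, part of their translation and rotation turns into new vibrations, which add to the product side's zero-point energy. Leaving the class aside and counting all 22,029 computed steps in which two molecules become one, none larger than 28 non-hydrogen atoms, around a median of +4.5 kcal/mol, four in five of the corrections lie from +3.4 kcal/mol to +5.6 kcal/mol; for a step whose class is not counted, that gives: electronic reaction energy plus 4.5 kcal/mol, margin 1.1 kcal/mol. That count is mostly of cycloadditions, though, and a whole class of any kind can lie outside its margin. In this class by itself 152 steps are counted: a median correction of +3.0 kcal/mol, with four in five from +2.5 kcal/mol to +3.4 kcal/mol; the step told here stands inside that range. With the class known, add 3.0 kcal/mol to a further step's electronic reaction energy to get the one with zero-point energy, with a margin of 0.5 kcal/mol (how far that range reaches from its median); what the margin covers is the correction's spread, not the error of a reaction energy. On this step, by the count of molecules alone, -3.7 kcal/mol plus 4.5 kcal/mol gives 0.8 kcal/mol, 1.5 kcal/mol from the computed -0.7 kcal/mol: outside the count's margin of 1.1 kcal/mol. With the class's median, -3.7 kcal/mol plus 3.0 kcal/mol, the estimate for this step, -0.7 kcal/mol, meets the computed value to the tenth; here the class's rule comes nearer.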